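Let us draw what we have. The ring `CO[c:5]1o[cH:4][cH:6][cH:7]1` carries a methoxy group on C5, and the ring oxygen joins C5 to C4. The aldehyde `CC(=O)OC[CH:1]=[O:9]` carries an acetoxymethyl group on its carbonyl carbon C1, with O9 as the carbonyl oxygen. Its counterpart `FC(F)[CH:1]=[O:9]` carries a difluoromethyl group on that same atom, and nothing else differs between the two reactions. Written out for the acetoxymethyl member, the reaction is `CO[c:5]1o[cH:4][cH:6][cH:7]1.CC(=O)OC[CH:1]=[O:9]>>CO[C@@:5]12O[C@@H:4]([CH:6]=[CH:7]1)[O:9][C@@H:1]2COC(C)=O`. We read two new bonds off it: C5-C1 forms and C4-O9 forms. C7-C6 rises to a double bond, and C5-C7, C4-C6 and C1-O9 drop to single bonds. The product `CO[C@@:5]12[CH:7]=[CH:6][C@@H:4]([O:9][C@@H:1]1COC(C)=O)O2` keeps the methoxy group on C5 and the acetoxymethyl group on C1. The one change therefore sits directly on an atom that gains a bond.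

What should that change do? The forecaster pictured the methoxy-bearing ring as the electron giver and the carbonyl as the receiver. It reasoned that the group on C1 would decide how electrophilic C1 becomes. The forecaster judged that the acetoxymethyl group would withdraw only weakly through its one intervening carbon. The forecaster thought that the two fluorines of the difluoromethyl group would pull much harder and make C1 the better electrophile. The forecaster expected the difluoromethyl member to have the lower barrier by a clear margin.

The level is ωB97M-V/def2-TZVP//B3LYP-D3(BJ)/def2-SVP in the gas phase, the energies are given in electronic energy and a barrier is counted from the separated molecules, unless something else is named. On the two barriers, the blind forecast that the difluoromethyl member would have the lower barrier holds: the barrier in electronic energy above the separated molecules at ωB97M-V/def2-TZVP//B3LYP-D3(BJ)/def2-SVP in the gas phase for the acetoxymethyl member, 24.6 kcal/mol, is higher than that for the difluoromethyl member, 20.1 kcal/mol. The blind forecast of 3.0 kcal/mol for the gap by which the difluoromethyl member would lie below the other, both barriers taken in electronic energy above the separated molecules at ωB97M-V/def2-TZVP//B3LYP-D3(BJ)/def2-SVP in the gas phase, came out 1.5 kcal/mol too small, which counts as a hit. Stated from one member to the other in the calculation, the barrier in electronic energy above the separated molecules at ωB97M-V/def2-TZVP//B3LYP-D3(BJ)/def2-SVP in the gas phase of the acetoxymethyl member lies 4.5 kcal/mol above that of the difluoromethyl member.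

Now we go to the transition states. Each has a ring of six reacting atoms and is exo. By bond order is meant the Wiberg bond order in the IAO basis, by charge the IAO charge, at B3LYP-D3(BJ)/def2-SVP. We start at the atom that carries the group, where the optimised structures show C1 with a charge of 0.08 e at the transition state of the acetoxymethyl member beside C1 with a charge of 0.06 e at the transition state of the difluoromethyl member.

Next we ask about the two forming bonds, C5-C1 and C4-O9, about the atoms at their other ends, and about how evenly the bonds change. The two members are about the same in the mean share of their change in bond order that the two forming bonds have made, the charge on C5, the charge on C4, the charge on O9 and the synchronicity, all at the transition state.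

Where along the path do the two saddle points stand? In the calculation, the transition state is central in both members.

And where does the step end? Computed for the two products, the reaction energy in electronic energy between the separate, relaxed molecules of the two sides at ωB97M-V/def2-TZVP//B3LYP-D3(BJ)/def2-SVP in the gas phase for the difluoromethyl member, -6.7 kcal/mol, is lower than that for the acetoxymethyl member, -2.6 kcal/mol.

We can put one more pair of numbers on the board: the barrier in electronic energy above the separated molecules at B3LYP-D3(BJ)/def2-SVP in the gas phase for the acetoxymethyl member, 22.0 kcal/mol, is higher than that for the difluoromethyl member, 17.0 kcal/mol.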